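`C[C:2](=[O:3])[SiH2:8]c1ccccc1Cl`

Start with what the drawing fixes. C2 carries a methyl group, stands double-bonded to O3 and also bears Si8. Si8 holds two hydrogens and a phenyl ring, and that ring has chlorine at the position ortho to silicon. The step as drawn is `C[C:2](=[O:3])[SiH2:8]c1ccccc1Cl>>C[C:2][O:3][SiH2:8]c1ccccc1Cl`.

As drawn, from left to right, this step is a 1,2-shift of silicon from carbon to oxygen in an acylsilane.

Si8-O3 forms, Si8-C2 breaks and C2-O3 drops to a single bond. C2 ends with two bonds.

What should such a step cost? From the structures one would expect silicon's liking for oxygen to pay part of the price. The forecaster reasoned that this trade made the step thermally reachable. It argued that losing the carbonyl pi bond and creating a carbene centre would cost more. The forecaster judged that donation from oxygen into C2 would repay only part of that loss. The reaction should therefore run uphill. The forecaster pictured silicon bridging C2 and O3 in a three-membered arrangement. It expected the hydrogens on silicon to ease that bridge. It reasoned that the chlorinated ring would make silicon more electrophilic toward oxygen. The saddle point should lie above the product.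

What has to be settled before any height means anything? Energies are given in electronic energy at ωB97M-V/def2-TZVP//B3LYP-D3(BJ)/def2-SVP in the gas phase, unless something else is named, and a barrier is counted from the reactant at its lowest located minimum.

How high is the saddle point, then? The calculation puts it at a barrier of 30.5 kcal/mol in electronic energy above the reactant at its lowest located minimum at ωB97M-V/def2-TZVP//B3LYP-D3(BJ)/def2-SVP in the gas phase. On that height: the blind forecast of 36.0 kcal/mol for the barrier in electronic energy above the reactant at its lowest located minimum at ωB97M-V/def2-TZVP//B3LYP-D3(BJ)/def2-SVP in the gas phase lies 5.5 kcal/mol over the calculated value.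

Is one kind of energy enough? The next kind brings a barrier of 29.4 kcal/mol in electronic energy with zero-point energy above the reactant at its lowest located minimum at ωB97M-V/def2-TZVP//B3LYP-D3(BJ)/def2-SVP in the gas phase. For enthalpy there stands a barrier of 29.2 kcal/mol in enthalpy above the reactant at its lowest located minimum at ωB97M-V/def2-TZVP//B3LYP-D3(BJ)/def2-SVP in the gas phase. Free energy brings a barrier of 29.6 kcal/mol in free energy (harmonic, 1 atm) above the reactant at its lowest located minimum at ωB97M-V/def2-TZVP//B3LYP-D3(BJ)/def2-SVP in the gas phase. Low modes treated after Grimme yield a barrier of 29.5 kcal/mol in free energy (low modes after Grimme, 1 atm) above the reactant at its lowest located minimum at ωB97M-V/def2-TZVP//B3LYP-D3(BJ)/def2-SVP in the gas phase. The standard state of a free energy for dissolved species is the reference concentration to which every species is referred. Under that reference the harmonic treatment stands at a barrier of 29.6 kcal/mol in free energy (harmonic, 1 M) above the reactant at its lowest located minimum at ωB97M-V/def2-TZVP//B3LYP-D3(BJ)/def2-SVP in the gas phase. The low-mode treatment there comes to a barrier of 29.5 kcal/mol in free energy (low modes after Grimme, 1 M) above the reactant at its lowest located minimum at ωB97M-V/def2-TZVP//B3LYP-D3(BJ)/def2-SVP in the gas phase.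

Does the answer depend on the method, with the geometries left alone? Across the levels, the barrier in electronic energy above the reactant at its lowest located minimum in the gas phase, always with the saddle point and the minima on both sides as optimised at B3LYP-D3(BJ)/def2-SVP, comes to 38.0 kcal/mol at B3LYP-D3(BJ)/def2-SVP, 35.9 kcal/mol at B3LYP-D3(BJ)/6-31G(d), 32.9 kcal/mol at M06-2X/6-31G(d), 37.9 kcal/mol at ωB97X-D/def2-SVP and 30.5 kcal/mol at ωB97M-V/def2-TZVP.

How far does each stand from the level that made the geometries? To begin with, set against B3LYP-D3(BJ)/def2-SVP, B3LYP-D3(BJ)/6-31G(d)//B3LYP-D3(BJ)/def2-SVP lowers the barrier, counted from the reactant at its lowest located minimum, by 2.1 kcal/mol, both in electronic energy in the gas phase. Next, set against B3LYP-D3(BJ)/def2-SVP, M06-2X/6-31G(d)//B3LYP-D3(BJ)/def2-SVP lowers the barrier, counted from the reactant at its lowest located minimum, by 5.1 kcal/mol, both in electronic energy in the gas phase. Then, set against B3LYP-D3(BJ)/def2-SVP, ωB97X-D/def2-SVP//B3LYP-D3(BJ)/def2-SVP moves the barrier, counted from the reactant at its lowest located minimum, by 0.1 kcal/mol, which counts as about the same, both in electronic energy in the gas phase.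

What does a surrounding continuum do to the saddle point? Going from the gas phase to a conductor-like polarizable continuum model of acetonitrile at B3LYP-D3(BJ)/def2-SVP, in electronic energy, moves the barrier, counted from the reactant at its lowest located minimum, by 0.2 kcal/mol, which counts as about the same, and going from the gas phase to the SMD (solvation model based on density) continuum model of acetonitrile at B3LYP-D3(BJ)/def2-SVP, in electronic energy, moves the barrier, counted from the reactant at its lowest located minimum, by 0.2 kcal/mol, which counts as about the same. With the other medium, going from the gas phase to a conductor-like polarizable continuum model of toluene at B3LYP-D3(BJ)/def2-SVP, in electronic energy, moves the barrier, counted from the reactant at its lowest located minimum, by 0.1 kcal/mol, which counts as about the same, and going from the gas phase to the SMD (solvation model based on density) continuum model of toluene at B3LYP-D3(BJ)/def2-SVP, in electronic energy, moves the barrier, counted from the reactant at its lowest located minimum, by 0.3 kcal/mol, which counts as about the same.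

Where does the step lead? The path closes with a reaction energy of 26.7 kcal/mol in electronic energy between the minima at the two ends of the path at ωB97M-V/def2-TZVP//B3LYP-D3(BJ)/def2-SVP in the gas phase. A second level gives a reaction energy of 33.5 kcal/mol in electronic energy between the minima at the two ends of the path at B3LYP-D3(BJ)/def2-SVP in the gas phase. The other count gives a reaction energy of 27.7 kcal/mol in electronic energy between the separate, relaxed molecules of the two sides at ωB97M-V/def2-TZVP//B3LYP-D3(BJ)/def2-SVP in the gas phase. The blind forecast of 25.0 kcal/mol for the reaction energy in electronic energy between the separate, relaxed molecules of the two sides at ωB97M-V/def2-TZVP//B3LYP-D3(BJ)/def2-SVP in the gas phase lies 2.7 kcal/mol under the calculated value.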